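What could the forecaster see? It could see the drawn structures and the bonds that change; it could see no energy, no distance and no charge from any calculation. The structures therefore come first, and they are all that the forecast has to stand on. The step as drawn is `O=S(=O)(C(F)(F)F)[N:2]=[S@@:9](c1ccccc1)[CH2:8][CH:7]=[CH2:3]>>O=S(=O)(C(F)(F)F)[N:2]([CH2:3][CH:7]=[CH2:8])[S:9]c1ccccc1`.

As drawn, from left to right, this step is a [2,3] rearrangement of an allyl sulfilimine to an N-allyl sulfenamide.

In the reactant S9 carries a phenyl ring, an allyl group bound through C8, and a drawn double bond to N2, and N2 carries the trifluoromethanesulfonyl group. In the product N2 carries that same sulfonyl group, the sulfur S9 with its phenyl ring, and the allyl group, now bound through C3. C3-N2 forms and C8-S9 breaks. C7-C8 rises to a double bond, and C3-C7 and N2-S9 each drop to a single bond.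

What can be reasoned from that alone? The forecaster reasoned that the sulfonyl group would spread the negative charge on N2 and slow its attack on C3. It also thought that the same group would steady the reactant and temper the energy released. The forecaster argued that the cyclic array of the reacting atoms would suit the allyl shift. The forecaster concluded that these influences would settle the height of the barrier. For the geometry, the forecaster expected C8-S9 to be stretched at the transition state and C3-N2 to be partly formed. It reasoned that both partial bonds would be of comparable development. The forecaster concluded that this balance and a reasonably favourable product would place the transition state centrally.

Each of those expectations has to be tested on its own, and each test needs a particular quantity. Does the path hold any stopping point between its two ends? The path has a single stage.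

Which distances describe the transition state? Take the bond that breaks. The path opens with C8-S9 at 1.90 Å at the reactant end of the path and passes through C8-S9 at 2.41 Å at the transition state. The forecast of 2.32 Å for C8-S9 proved 0.09 Å too short, which counts as a hit.

The bond that forms needs the same kind of evidence. The path ends with C3-N2 at 1.48 Å at the product end of the path and passes through C3-N2 at 2.33 Å at the transition state. On the forming bond, the forecast of 2.20 Å for C3-N2 proved 0.13 Å too short, which counts as a hit.

A distance leaves the energy open, and the energy is the next thing to pin down. Every energy needs a stated setting. The setting, unless another is named: electronic energy, ωB97M-V/def2-TZVP//B3LYP-D3(BJ)/def2-SVP, the gas phase, with a barrier measured from the minimum at the reactant end of the path.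

What separates the two ends of the step? The calculation finds a reaction energy that comes to -14.1 kcal/mol in electronic energy between the minima at the two ends of the path at ωB97M-V/def2-TZVP//B3LYP-D3(BJ)/def2-SVP in the gas phase.

And how high is the climb between them? On the geometries optimised at B3LYP-D3(BJ)/def2-SVP, the saddle point's and those of the minima on both sides, the barrier in electronic energy above the minimum at the reactant end of the path in the gas phase comes to 9.2 kcal/mol at B3LYP-D3(BJ)/def2-SVP, 14.4 kcal/mol at M06-2X/6-311+G(d,p), 15.1 kcal/mol at ωB97X-D/6-311+G(d,p), 19.0 kcal/mol at ωB97X-D/def2-TZVP and 18.9 kcal/mol at ωB97M-V/def2-TZVP. The blind forecast of 20.0 kcal/mol for the barrier in electronic energy above the minimum at the reactant end of the path at ωB97M-V/def2-TZVP//B3LYP-D3(BJ)/def2-SVP in the gas phase proved 1.1 kcal/mol too high, which counts as a hit.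

Does a surrounding medium move that climb? The barrier, counted from the reactant at its lowest located minimum, rises by 1.4 kcal/mol on the way from the gas phase into the SMD (solvation model based on density) continuum model of acetonitrile, at B3LYP-D3(BJ)/def2-SVP, in electronic energy. The barrier, counted from the reactant at its lowest located minimum, moves by 0.2 kcal/mol on the way from the gas phase into the SMD (solvation model based on density) continuum model of toluene, at B3LYP-D3(BJ)/def2-SVP, in electronic energy: the two values count as about the same.

Where has the charge gone by the transition state? Charges and bond orders need a definition, and here the charges are IAO charges and the bond orders are of Wiberg's kind, in the IAO basis, at B3LYP-D3(BJ)/def2-SVP. The sulfur has to be looked at from both ends of the comparison, and the calculation has S9 with a charge of 0.86 e at the reactant end of the path and S9 with a charge of 0.59 e at the transition state. Its neighbour across the drawn double bond has N2 with a charge of -0.97 e at the reactant end of the path and N2 with a charge of -0.84 e at the transition state. The carbon that leaves sulfur has C8 with a charge of -0.34 e at the reactant end of the path and C8 with a charge of -0.25 e at the transition state. The carbon that goes to nitrogen has C3 with a charge of -0.24 e at the reactant end of the path and C3 with a charge of -0.18 e at the transition state.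

One question remains: how far has each bond come? The forming and breaking bonds show a C3-N2 bond order of 0.25 and a C8-S9 bond order of 0.37. The allyl frame shows a C7-C8 bond order of 1.43 and a C3-C7 bond order of 1.54. Set on a scale of progress, C3-N2 has covered 25% of the way to its product bond order, while C8-S9 has covered 54% of the way to its product bond order. On this scale the two bonds are less evenly developed than the forecaster expected. In sequence, along the path C3-N2 lags behind C8-S9. On average the two forming and breaking bonds stand at 40% of their change in bond order at the transition state. As for the look of the transition state, the blind forecast that the transition state would be central does not hold: this is an early transition state.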